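`C/[C:1](O)=[N:8]\[CH:5]=[CH:6]\C`

Student: What does it do to the ring closure if the hydroxy group on C1 is swapped for an amino group?

Let us read the drawn structures before any number. The hydroxy member is `C/[C:1](O)=[N:8]\[CH:5]=[CH:6]\C`, and it closes to `C[C:1]1(O)[N:8]=[CH:5][CH:6]1C`. The amino member is `C/[C:1](N)=[N:8]\[CH:5]=[CH:6]\C`, and it gives `C[C:1]1(N)[N:8]=[CH:5][CH:6]1C`. In each chain C1 is doubly bonded to N8, N8 is singly bonded to C5, and C5 is doubly bonded to C6. The ring of four atoms closes when C1-C6 forms. C5-C6 drops to a single bond, C5-N8 rises to a double bond, and C1-N8 drops to a single bond. C1 carries a methyl group and the varied group; C6 carries a methyl group. The change therefore sits directly on an atom that gains a bond.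

What would one expect from this alone? The forecaster reasoned that the lone pair of the group on C1 spreads into the double bond from C1 to N8 in the reactant. It thought that nitrogen shares its pair more readily than oxygen. The forecaster argued that this stabilization should be used up on the way to the saddle point, where C1 would turn pyramidal. The amino reactant would then have to give up the greater stabilization, and the hydroxy member was expected to have the easier climb.

Now the energies: what follows is electronic energy at ωB97M-V/def2-TZVP on geometries from B3LYP-D3(BJ)/def2-SVP in the gas phase wherever nothing else is named, with each barrier counted from the minimum at the reactant end of the path. On the two barriers, the blind forecast that the hydroxy member would have the lower barrier does not hold: the barrier in electronic energy above the minimum at the reactant end of the path at ωB97M-V/def2-TZVP//B3LYP-D3(BJ)/def2-SVP in the gas phase for the amino member, 39.1 kcal/mol, is lower than that for the hydroxy member, 40.4 kcal/mol. Put as one difference, the barrier in electronic energy above the minimum at the reactant end of the path at ωB97M-V/def2-TZVP//B3LYP-D3(BJ)/def2-SVP in the gas phase of the hydroxy member lies 1.3 kcal/mol above that of the amino member. On the size of the gap, the blind forecast of 3.0 kcal/mol for the gap by which the hydroxy member would lie below the other, both barriers taken in electronic energy above the minimum at the reactant end of the path at ωB97M-V/def2-TZVP//B3LYP-D3(BJ)/def2-SVP in the gas phase, came out 4.3 kcal/mol too large.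

Next we look at the two saddle points. As to their place on the path, the transition state is central in both members. For the charges, charges are IAO charges and bond orders are Wiberg bond orders in the IAO basis, at B3LYP-D3(BJ)/def2-SVP. The varied group stands on C1. There the charge on C1 at the transition state of the hydroxy member, 0.37 e, is more positive than that at the transition state of the amino member, 0.28 e. At the other end of the new bond the calculation gives a charge of -0.23 e on C6 at the transition state of the hydroxy member and a charge of -0.25 e on C6 at the transition state of the amino member.

Where does each step end? By the calculation, the reaction energy in electronic energy between the minima at the two ends of the path at ωB97M-V/def2-TZVP//B3LYP-D3(BJ)/def2-SVP in the gas phase for the amino member, 13.0 kcal/mol, is lower than that for the hydroxy member, 15.4 kcal/mol.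

Finally, the geometry's own level can be asked for the two climbs. For one member the calculation gives a barrier for the hydroxy member of 42.3 kcal/mol in electronic energy above the minimum at the reactant end of the path at B3LYP-D3(BJ)/def2-SVP in the gas phase. For the other it gives a barrier for the amino member of 41.0 kcal/mol in electronic energy above the minimum at the reactant end of the path at B3LYP-D3(BJ)/def2-SVP in the gas phase.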